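What barrier does the step `Cl[C:6]([CH:2]=[CH2:1])=[CH2:9].c1cncc(C[CH:7]=[O:3])c1>>Cl[C:6]1=[CH:2][CH2:1][O:3][C@@H:7](Cc2cccnc2)[CH2:9]1` have, and what do its changing bonds look like at the transition state?

The forecaster could see the structures, the bonds that change, the level and the medium, and it could see no number of the calculation. The step drawn here, read from left to right, is a hetero-Diels-Alder reaction of a diene with a heterodienophile. Partner A is `[CH2:1]=[CH:2][C:6](=[CH2:9])Cl`, which bears C1, C2, C6 and C9, and partner B is `[O:3]=[CH:7]Cc1cccnc1`, which bears O3 and C7. The drawing shows that two bonds form, C9-C7 and C1-O3. The carbonyl carbon C7 bears the pyridylmethyl arm and becomes a ring carbon next to O3. The product is a six-membered ring made of C1, C2, C6, C9, C7 and O3, with the chlorine still on C6. C6-C2 rises to a double bond, while C9-C6, C2-C1 and C7-O3 each drop to a single bond.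

From these structures the forecaster reasoned that a simple aldehyde group would be a poor reaction partner without Lewis-acid activation. It judged that the chlorine would give the diene only weak activation. The forecaster concluded that the barrier should stand above that of activated partners. The forecaster reasoned that the chlorine on C6 would polarise the diene toward C9. It expected bond formation to be driven by donation from C9 into the carbonyl carbon C7. It expected C1-O3 to remain distinctly longer than C9-C7 at the transition state. The forecaster reasoned that trading a carbonyl pi bond for a carbon-oxygen sigma bond would make the step only moderately exothermic. It concluded that the transition state should sit near the middle of the path.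

Now the calculation, beginning with the geometry of the saddle point. The reacting atoms there form a ring of six atoms, on the exo path. The optimised structure has C9-C7 at 2.02 Å at the transition state. The forecast of 2.05 Å for C9-C7 came out 0.03 Å too long, which counts as a hit. The oxygen end of the ring closure shows C1-O3 at 2.08 Å. The forecast of 2.40 Å for C1-O3 came out 0.32 Å too long. The finished ring has C9-C7 at 1.53 Å at the product end of the path and C1-O3 at 1.41 Å.

The bond orders are of Wiberg's kind, in the IAO basis and the charges are IAO charges, at B3LYP-D3(BJ)/def2-SVP. What does each changing bond look like at the saddle point? The carbon chain of partner A shows a C6-C2 bond order of 1.37 at the transition state, a C9-C6 bond order of 1.39 and a C2-C1 bond order of 1.51. The carbonyl unit stands at a C7-O3 bond order of 1.44. The two forming bonds carry a C9-C7 bond order of 0.48 and a C1-O3 bond order of 0.32. At the transition state, C9-C7 is further along than C1-O3. C9-C7 stands at 49% of its change in bond order at the transition state, and C1-O3 stands at 33% of its change in bond order. The two forming bonds have made 41% of their change in bond order on average. The blind forecast that the transition state would be central holds: the transition state is central. The path runs in one stage.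

The energies come next. The setting, unless another is named: electronic energy, B3LYP-D3(BJ)/def2-TZVP//B3LYP-D3(BJ)/def2-SVP, the gas phase, with a barrier measured from the separated molecules. What do the two molecules spend on the way to the saddle point, and what do they get back? The climb divides into distortion and interaction: the 25.7 kcal/mol of electronic energy to distort partner A, the 14.9 kcal/mol of electronic energy to distort partner B and the electronic interaction energy of -23.2 kcal/mol between them add up to the barrier of 17.4 kcal/mol in electronic energy above the separated molecules at B3LYP-D3(BJ)/def2-SVP in the gas phase. The electronic distortion energy of partner A at B3LYP-D3(BJ)/def2-SVP in the gas phase, 25.7 kcal/mol, is larger than that of partner B, 14.9 kcal/mol.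

The frontier orbitals give the next view of the pair. Partner A offers the HOMO of partner A at -6.7 eV at B3LYP-D3(BJ)/def2-SVP and the LUMO of partner A at -1.3 eV at B3LYP-D3(BJ)/def2-SVP. Partner B offers the HOMO of partner B at -6.9 eV at B3LYP-D3(BJ)/def2-SVP and the LUMO of partner B at -1.0 eV at B3LYP-D3(BJ)/def2-SVP. The gap from the HOMO of partner A to the LUMO of partner B at B3LYP-D3(BJ)/def2-SVP, 5.7 eV, and the gap from the HOMO of partner B to the LUMO of partner A at B3LYP-D3(BJ)/def2-SVP, 5.7 eV, are about the same. Across the pair, partner A has given up 0.21 e of charge at the transition state, and partner B has taken up 0.21 e of charge at the transition state.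

Two continuum media give a view of the climb outside the gas phase. With the first, at B3LYP-D3(BJ)/def2-SVP, in electronic energy, the SMD (solvation model based on density) continuum model of toluene in place of the gas phase raises the barrier, counted from the separated molecules, by 1.1 kcal/mol. With the second, at B3LYP-D3(BJ)/def2-SVP, in electronic energy, the SMD (solvation model based on density) continuum model of acetonitrile in place of the gas phase raises the barrier, counted from the separated molecules, by 2.0 kcal/mol. Across the whole step the calculation arrives at a reaction energy that comes to -23.0 kcal/mol in electronic energy between the separate, relaxed molecules of the two sides at B3LYP-D3(BJ)/def2-TZVP//B3LYP-D3(BJ)/def2-SVP in the gas phase.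

On the height of the climb, on the geometries optimised at B3LYP-D3(BJ)/def2-SVP, the saddle point's and those of the minima on both sides, the barrier in electronic energy above the separated molecules in the gas phase comes to 17.4 kcal/mol at B3LYP-D3(BJ)/def2-SVP, 24.9 kcal/mol at B3LYP/6-31G(d), 15.5 kcal/mol at PBE0-D3(BJ)/def2-SVP, 20.7 kcal/mol at ωB97X-D/def2-SVP and 21.0 kcal/mol at B3LYP-D3(BJ)/def2-TZVP. The blind forecast of 24.0 kcal/mol for the barrier in electronic energy above the separated molecules at B3LYP-D3(BJ)/def2-TZVP//B3LYP-D3(BJ)/def2-SVP in the gas phase came out 3.0 kcal/mol too high. On the same geometries the more reliable ωB97M-V/def2-TZVP gives this step a barrier of 23.1 kcal/mol and a reaction energy of -30.0 kcal/mol.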